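Which bonds have to be made and broken between the labelled atoms of `CC/[C:9](=[CH:6]/[CH:8]=[CH2:3])[CH:1]=[CH2:4]>>CC[C:9]1=[CH:1][CH2:4][CH2:3][CH:8]=[CH:6]1`?

The step drawn here, read from left to right, is a 6 pi electrocyclic ring closure.

How many bonds change? One bond is made, C3-C4, and no bond is broken outright. C3-C8, C6-C9 and C1-C4 each drop to a single bond. C8-C6 and C9-C1 each rise to a double bond. That makes six bonds with a change, all of them among six carbon atoms.

What is the reactant? It is an open-chain triene. Its six chain carbons run C3, C8, C6, C9, C1, C4 in that order, with double bonds at C3-C8, C6-C9 and C1-C4, and single bonds at C8-C6 and C9-C1. The new bond therefore joins the two ends of the chain.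

What sits at the reacting atoms? C3 and C4 are methylene ends, each bearing two hydrogens. C8, C6 and C1 each bear one hydrogen. C9 bears no hydrogen: it is bonded to C6, to C1 and to the ethyl group, the one substituent on the chain. The two carbons of the ethyl group lie outside the chain, and none of their bonds appears among those that change. As drawn, C1 and C8 stand cis to each other across the central double bond C6-C9, and the ethyl group stands trans to C8.

What is new in the product? It is an isomer of the reactant, with a six-membered carbocycle closed by C3-C4. C3 and C4 are now ring methylene groups, and the ring holds a conjugated diene in which C6-C9 links the double bonds C8-C6 and C9-C1, with the ethyl group on C9.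

Both barriers count from the reactant at its lowest located minimum, at B3LYP-D3(BJ)/def2-SVP, with geometries and harmonic frequencies of that level, as an ideal gas at 298.15 K and 1 atm; in this class one molecule passes through the saddle point.

From electronic to Gibbs free energy a barrier adds three changes: zero-point energy, thermal enthalpy, and entropy times minus the temperature.

In electronic energy 27.9 kcal/mol, in free energy 27.8 kcal/mol: this reaction's correction comes to -0.1 kcal/mol.

173 reactions of the class are counted: their median correction is +0.8 kcal/mol, and four of five run from 0.0 kcal/mol to +1.3 kcal/mol; here it lies under that range.

A margin of 0.8 kcal/mol around the electronic barrier plus 0.8 kcal/mol took in at least four in five of these reactions: keep it for a further reaction.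

27.9 kcal/mol plus 0.8 kcal/mol makes 28.7 kcal/mol; computed: 27.8 kcal/mol; the gap, 0.9 kcal/mol, lies outside the margin.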